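The bonds that have to be made and broken are named by the atom labels of the reaction as drawn: `[CH3:8][OH:6].Cc1cccc(/[CH:7]=[N:3]/C)c1>>[CH2:8]=[O:6].Cc1cccc([CH2:7][NH:3]C)c1`. As drawn, from left to right, this step is an uncatalysed transfer of two hydrogens from an alcohol to an imine. The alcohol is methanol, `[CH3:8][OH:6]`, a single carbon C8 that bears the hydroxyl oxygen O6 and three hydrogens. Of these hydrogens only one, here called H8, moves; the other two stay on C8 throughout the equation. H6 is the hydrogen on O6, and O6 has no further substituent. The imine, `C/[N:3]=[CH:7]/c1cccc(C)c1`, holds the double bond C7-N3. Its carbon C7 bears one unnamed hydrogen and a benzene ring, and its nitrogen N3 bears a methyl group. The ring carries a second methyl group, meta to the ring carbon that holds C7. Both molecules are neutral as drawn. On the alcohol side, H8-C8 breaks and O6-H6 breaks. On the imine side, H8-C7 forms and H6-N3 forms. H8 thus passes from carbon to carbon, from C8 to C7, and H6 passes from oxygen to nitrogen, from O6 to N3. Two bonds form and two break, all four of them bonds to hydrogen. In the same step, C8-O6 rises to a double bond and C7-N3 drops to a single bond. No bond of the benzene ring or of either methyl group changes. The products are formaldehyde, `C=O`, and the amine `C[NH:3][CH2:7]c1cccc(C)c1`, in which C7 now bears two hydrogens and N3 now bears a hydrogen. Counted from the separated molecules; in this class two molecules meet at the saddle point; all at B3LYP-D3(BJ)/def2-SVP in the gas phase, the geometries and harmonic frequencies too. Zero-point energy is what a molecule's vibrations keep at absolute zero; a barrier takes in its change from starting point to saddle point. This reaction's barrier: 20.9 kcal/mol in electronic energy, 19.5 kcal/mol with zero-point energy; the correction is -1.4 kcal/mol. Over 76 counted reactions of the class: a median of -1.3 kcal/mol, -2.0 kcal/mol to -0.7 kcal/mol for four in five. Taking 1.3 kcal/mol off the electronic barrier of each of these reactions gave the one with zero-point energy to within 0.7 kcal/mol in at least four cases in five: the margin to keep. What the median correction gives here, 19.6 kcal/mol, misses the computed 19.5 kcal/mol by 0.1 kcal/mol: inside the margin. B3LYP-D3(BJ)/def2-SVP puts this step's electronic barrier too low: on the same geometries ωB97M-V/def2-TZVP gives 31.1 kcal/mol.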